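Start with what the drawing gives you. In `Fc1cccc(-c2cc[c:6]([N:9]=[N+:2]=[N-:5])[n:1]c2)c1` the azide chain hangs on the ring carbon C6: N9 is bonded to C6, N2 is the central nitrogen of the chain, and N5 is its free end. Right beside C6 in the pyridine ring stands the ring nitrogen N1, which carries no group of its own. The other ring neighbour of C6 is a carbon bearing hydrogen, and the ring carbon on the far side of N1 also bears hydrogen. One atom further along from that carbon sits the ring carbon with the aryl group, a phenyl ring with fluorine meta to the bond that joins the two rings. So the only substituents on the pyridine are the azide chain and this fluorophenyl group, and the fluorophenyl group stands on neither reacting atom nor on a neighbour of one.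

The change itself takes one step and one new bond: N1-N5 forms, as the free end of the chain closes onto the ring nitrogen. In the same step, C6-N9 gains double-bond character. As drawn, nothing breaks, and product and reactant are isomers.

The product is `Fc1cccc(-c2cc[c:6]3[n:9][n:2][n:5][n:1]3c2)c1`. Its bicyclic core is a six-membered ring fused to a five-membered ring of four nitrogens and one carbon, a tetrazole. C6 and N1 are the two atoms shared by both rings, while N9, N2 and N5 complete the new ring. The fluorophenyl group ends up on the same carbon of the old pyridine ring, with its fluorine in the same place, and the azide chain has become part of the ring system.

For this reaction's class there is a card, counted over 53 reactions that we computed ourselves; as drawn, each is an azide-tetrazole ring closure, and each has a path that joins its two ends; all of them start from a 2-azidopyridine with a group at position 5. At ωB97M-V/def2-TZVP//B3LYP-D3(BJ)/def2-SVP in the gas phase, all energies are electronic; a barrier counts from the minimum at the reactant end of the path. From 19.9 kcal/mol to 20.5 kcal/mol run the middle eight tenths of the card's barriers; the median of all is 20.2 kcal/mol. How far such an estimate carries, the members show: left out in turn and given the median of the others, they are missed by 0.2 kcal/mol on the mean; for 100% of them the estimate lies within two kcal/mol. Made without this reaction, the estimate is 20.2 kcal/mol. Computed for this reaction itself, the barrier is 20.2 kcal/mol. That lies inside the span of the card's middle eight tenths. The estimate came out exactly right, to the tenth; the card's mean error is 0.2 kcal/mol. At the saddle point, for N1-N5 eight of ten of the card's reactions have 1.97 Å to 1.98 Å, the card estimates 1.98 Å, and the calculation gives 1.97 Å. As judged by how far its bonds have changed, the saddle point is early.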